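At the reactant end of the path stand the amine borane and the imine, each with all of its drawn bonds intact: `[BH3-:9][NH3+:3].C/[CH:5]=[N:8]/c1ccc(OC(F)(F)F)cc1>>[BH2:9][NH2:3].C[CH2:5][NH:8]c1ccc(OC(F)(F)F)cc1`. The step drawn here, read from left to right, is a transfer of two hydrogens from an amine borane to an imine.

The amine borane is a single boron-nitrogen unit. B9 is bonded to N3, and in the formal charges as drawn boron carries the negative charge and nitrogen the positive one. B9 holds three hydrogens, among them H9; N3 holds three hydrogens, among them H3. The imine is built around C5 and N8, joined by a double bond. C5 bears a methyl group and one hydrogen; N8 bears a benzene ring, and that ring carries a trifluoromethoxy group para to the nitrogen.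

The drawing fixes which bonds must change. Two bonds form, H3-N8 and H9-C5; two break, H3-N3 and B9-H9. H3 passes from N3 to N8, and H9 passes from B9 to C5, so both hydrogens leave the amine borane and one arrives on each end of the imine unit. C5-N8 drops to a single bond. On the product side, B9 and N3 each keep two hydrogens and stay bonded to one another, while C5 holds the methyl group and two hydrogens, and N8 holds one hydrogen and the ring. No bond of the ring or of the trifluoromethoxy group stands among those that change as drawn.

What the drawing leaves open is where along the path the transition state lies and how high it stands. For what comes, energies are given in electronic energy at B3LYP-D3(BJ)/def2-SVP in the gas phase, unless something else is named, and a barrier is counted from the complex of the two partners. Likewise, by bond order is meant the Wiberg bond order in the IAO basis, by charge the IAO charge.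

The atoms to watch are H3, bonded to N3 in the drawing, and H9, bonded to B9. In the calculation, 4% into the stretch of the path in which the bonds change, the electronic energy at B3LYP-D3(BJ)/def2-SVP in the gas phase stands at 6.6 kcal/mol above the complex of the two partners; H3-N8 is 1.75 Å long (bond order 0.12), H9-C5 is 2.05 Å long (0.06), H3-N3 is 1.05 Å long (0.79), B9-H9 is 1.23 Å long (0.91).

Where along the transfer of H3 and H9 does the transition state lie? The transition state lies at 46% of the stretch of the path in which the bonds change. Judged by how far the bond changes have come, the transition state is early.

How high is the barrier to the transfer of H3 and H9? The climb comes out as a 15.2 kcal/mol barrier in electronic energy above the complex of the two partners at B3LYP-D3(BJ)/def2-SVP in the gas phase. Beside it stands a 19.9 kcal/mol barrier in electronic energy above the complex of the two partners at ωB97M-V/def2-TZVP//B3LYP-D3(BJ)/def2-SVP in the gas phase. Along the path the bonds change in one stage.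

The bonds to look at next are H3-N8 and H9-C5, the two that form. Then, on the computed path, 75% into the stretch of the path in which the bonds change, the electronic energy at B3LYP-D3(BJ)/def2-SVP in the gas phase stands at 6.1 kcal/mol below the complex of the two partners; H3-N8 is 1.03 Å long (bond order 0.81), H9-C5 is 1.13 Å long (0.80), H3-N3 is 1.78 Å long (0.09), B9-H9 is 1.69 Å long (0.14). The point at 75% of that stretch is not the path's end: its energy stands 19.3 kcal/mol above the minimum at the product end of the path. The calculation gives a reaction energy in electronic energy between the minima at the two ends of the path at B3LYP-D3(BJ)/def2-SVP in the gas phase that comes to -25.4 kcal/mol.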